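The question is which bonds change in `F/[CH:5]=[CH:8]/[CH:1]=[CH2:7].O=C1C=CC(=O)[CH:6]=[C:4]1F>>O=C1C=CC(=O)[C@H:6]2[CH2:7][CH:1]=[CH:8][C@H:5](F)[C@@:4]12F`, and what each reacting atom carries in the two molecules and in the product.

As drawn, from left to right, this step is a Diels-Alder reaction.

Two bonds have to be made, C7-C6 and C5-C4, and none of the drawn bonds breaks. C7-C1 drops to a single bond, C8-C5 drops to a single bond and C6-C4 drops to a single bond, and C1-C8 rises to a double bond.

The diene `F/[CH:5]=[CH:8]/[CH:1]=[CH2:7]` is a butadiene with one fluorine. Its four-carbon chain runs C7, C1, C8, C5: C7 is a methylene end, C1 and C8 carry one hydrogen each, and C5 holds one hydrogen and the fluorine.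

The second molecule, `O=C1C=CC(=O)[CH:6]=[C:4]1F`, is a fluorinated benzoquinone, a six-membered ring with two carbonyl groups opposite each other across the ring. Its reacting double bond is C6-C4: C6 holds a hydrogen, C4 holds the fluorine, and each of the two is bonded to a carbonyl carbon of its own. The ring's other double bond lies between the two unlabelled carbons that carry hydrogen.

The ends pair up so that C7 meets C6 and C5 meets C4. At the saddle point the reacting atoms form a ring of six atoms, and the transition state is exo.

The product has a new six-membered ring, fused to the quinone ring at C6-C4, with its one double bond at C1-C8. C4 is now a quaternary carbon bearing fluorine, and it is bonded to C5, which keeps its fluorine and hydrogen, so the two fluorines stand on neighbouring ring carbons. C6, C5 and C4 are drawn with defined configuration.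

On geometries from B3LYP-D3(BJ)/def2-SVP throughout: electronic energies in the gas phase, with barriers from the separated molecules.

The barrier of this step: 17.9 kcal/mol at M06-2X/def2-TZVP; 18.7 kcal/mol at ωB97M-V/def2-TZVP; the move, +0.8 kcal/mol.

Eight of ten of the 3,831 steps of its class computed alike show a move between -0.2 kcal/mol and +1.2 kcal/mol, with a median of +0.7 kcal/mol: this step lies inside that span.

In eight of ten or more of these steps the class's median, added to the barrier at M06-2X/def2-TZVP, gave the barrier at ωB97M-V/def2-TZVP to within 0.9 kcal/mol: on a next step of the class computed alike allow for that much.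

For this step too the sum came within the allowance: 18.6 kcal/mol, 0.1 kcal/mol from its barrier at ωB97M-V/def2-TZVP.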